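The propyl member is drawn as `CCC[C:8](=[O:4])[N:5](C)[Si:6](C)(C)C>>CCC/[C:8]([O:4][Si:6](C)(C)C)=[N:5]\C`, and the difluoromethyl member as `C[N:5]([C:8](C(F)F)=[O:4])[Si:6](C)(C)C>>C/[N:5]=[C:8](\C(F)F)[O:4][Si:6](C)(C)C`.

The two reactions drawn here belong to one class: read from left to right, each is a 1,3-shift of a silyl group from nitrogen to oxygen.

Both members share the same working parts. Each starts from an amide whose nitrogen, N5, carries a methyl group and a trimethylsilyl group, with the silicon labelled Si6. N5 is bonded to the carbonyl carbon C8, and C8 carries the carbonyl oxygen O4. The trimethylsilyl group changes its partner atom in both reactions: the Si6-N5 bond breaks and the Si6-O4 bond forms. In the same step, N5-C8 rises to a double bond and C8-O4 drops to a single bond. The methyl group stays on N5 throughout.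

The one group that is changed is the third substituent on C8. In the propyl member it is a straight chain of three carbons; in the difluoromethyl member it is a single carbon bearing two fluorines and one hydrogen. C8 is the carbon between N5 and O4. The group therefore sits next to the two atoms that exchange the silicon, with no bond to either of them.

Each product is a silyl imidate: C8 still bears its group, N5 is double-bonded to C8 and carries the methyl group, and O4 joins C8 to the trimethylsilyl group.

One set of geometries, from B3LYP-D3(BJ)/def2-SVP, serves both kinds of energy, and the harmonic frequencies come from there too; the level B3LYP-D3(BJ)/def2-SVP and the gas phase apply to every barrier here; the zero of both barriers is the reactant at its lowest located minimum; which barrier is the lower is said only for gaps over 1.0 kcal/mol; 298.15 K and 1 atm, ideal gas, are the conditions of the free energies. The barriers in electronic energy are 17.8 kcal/mol for the propyl member and 20.5 kcal/mol for the difluoromethyl member, a gap of 2.7 kcal/mol with the propyl member as the lower. In free energy, the propyl member has a barrier of 15.8 kcal/mol and the difluoromethyl member one of 19.4 kcal/mol; between the two lies a gap of 3.6 kcal/mol, the propyl member being the lower. The barriers move by -2.0 kcal/mol for the propyl member and by -1.1 kcal/mol for the difluoromethyl member between electronic energy and free energy; the gap between the two, counted as the difluoromethyl member's barrier less the propyl member's, changes from +2.7 kcal/mol to +3.6 kcal/mol, by 0.9 kcal/mol. Taking the counted pairs of the class together, 236 pairs of 163 reactions, 0.6 kcal/mol is the median size of a barrier's move and 0.5 kcal/mol that of a gap's; eight of ten gaps move by 1.2 kcal/mol or less; the order that is called in electronic energy, in 158 pairs, stands in free energy in 127, is turned round in 2 and is too close to call in 29; the class's count takes in this pair too. If a further pair of this class is in question, the gap in electronic energy carries over to free energy as it is, within 1.2 kcal/mol in eight cases of ten; a single barrier moves further, though by less than twice as much: 0.6 kcal/mol in the median against 0.5 kcal/mol; none of these numbers says how accurate the harmonic treatment is. This pair's own move of the gap, 0.9 kcal/mol, lies within the 1.2 kcal/mol that covers eight cases of ten; and the order stands: the lower barrier is the propyl member's in electronic energy and in free energy.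

How often such an estimate holds was counted on some computed cases of the class; for further cases it may hold less often.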